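`CN=[C:1]=[N:8]C.N#Cc1cccc([C:6](=[O:3])[OH:7])c1>>C/N=[C:1](/[NH:8]C)[O:3][C:6](c1cccc(C#N)c1)=[O:7]`

`CN=[C:1]=[N:8]C.Clc1ccc([C:6](=[O:3])[OH:7])cc1>>C/N=[C:1](/[NH:8]C)[O:3][C:6](c1ccc(Cl)cc1)=[O:7]`

Read from left to right, both reactions drawn here are of one class: each is an addition of a carboxylic acid to a carbodiimide over a ring of six, giving the O-acylisourea.

The single change between the two structures is the group on C6: a 3-cyanophenyl group in the 3-cyanophenyl member, a 4-chlorophenyl group in the 4-chlorophenyl member. The carbodiimide is the same in both: a central carbon, C1, doubly bonded to N8 and to a second nitrogen, with a methyl group on each nitrogen. Each acid is a benzoic acid. Its carboxyl carbon, C6, holds the carbonyl oxygen O3 and the hydroxyl oxygen O7, and O7 carries H7. Note to self: the oxygen that bonds to C1 is O3, the carbonyl one, and the acid hydrogen goes to N8.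

Bonds, the same for both members: N8-H7 and C1-O3 form, and O7-H7 breaks. C6-O7 rises to a double bond, O3-C6 drops to a single bond, and N8-C1 drops to a single bond.

Where the group sits: C6 keeps its three neighbours, and it stands next to O3 and O7, which both change their bonds. The ring is joined to C6 through one ring carbon. Counted from that carbon, the cyano group is on the meta position and the chlorine on the para position, so each substituent is several bonds away from any reacting atom.

Product of each member: C1 holds O3, N8 and the second nitrogen, with the double bond to that nitrogen kept. N8 bears the former H7 and its methyl group. O3 links C1 to C6, and O7 is the carbonyl oxygen on C6.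

At 1.0 kcal/mol or less a gap counts as too close to call; for either member a barrier is the height above the separated molecules; the geometries come from B3LYP-D3(BJ)/def2-SVP for both levels; the kind of energy and the medium stay the same throughout: electronic energy, in the gas phase.

At M06-2X/def2-TZVP, the 3-cyanophenyl member has a barrier of 5.5 kcal/mol and the 4-chlorophenyl member one of 6.9 kcal/mol; the gap is 1.4 kcal/mol, and the lower barrier is the 3-cyanophenyl member's.

The 3-cyanophenyl member's barrier stands at 3.8 kcal/mol and the 4-chlorophenyl member's at 5.3 kcal/mol at ωB97M-V/def2-TZVP; the 3-cyanophenyl member's is the lower by 1.5 kcal/mol.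

The barriers move by -1.7 kcal/mol for the 3-cyanophenyl member and by -1.6 kcal/mol for the 4-chlorophenyl member between M06-2X/def2-TZVP and ωB97M-V/def2-TZVP; taken as the 4-chlorophenyl member's barrier less the 3-cyanophenyl member's, the gap is +1.4 kcal/mol at M06-2X/def2-TZVP and +1.5 kcal/mol at ωB97M-V/def2-TZVP, a move of 0.1 kcal/mol.

Among 37 counted pairs that 37 reactions of the class form, by size, the median move is 1.5 kcal/mol for a barrier and 0.2 kcal/mol for a gap, and eight gaps of ten move by 0.3 kcal/mol or less; taken over the 19 pairs whose gap is called at M06-2X/def2-TZVP: the same order at ωB97M-V/def2-TZVP in 19, the other order in none, too close to call in none; the class's count takes in this pair too.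

With a further pair of the class in view, the gap at ωB97M-V/def2-TZVP is estimated as the gap at M06-2X/def2-TZVP, plus or minus 0.3 kcal/mol in eight cases of ten; against a gap's 0.2 kcal/mol, a barrier's own median move is 1.5 kcal/mol: twice as much or more; none of these numbers says how accurate either level is.

Here the gap moves by 0.1 kcal/mol, which is within the allowance of 0.3 kcal/mol; and the order stands: the lower barrier is the 3-cyanophenyl member's at M06-2X/def2-TZVP and at ωB97M-V/def2-TZVP.

How often such an estimate holds was counted on some computed cases of the class; for further cases it may hold less often.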